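At the transition state of the step below, how far has each bond come, and how high does that point lie? The step in question is `Fc1cc(F)cc(C[C:9]#[CH:1])c1.C[S:8][OH:3]>>C[S@:8]([C:9](Cc1cc(F)cc(F)c1)=[CH2:1])=[O:3]`. As drawn, from left to right, this step is a syn addition of a sulfenic acid to an alkyne over five centres, giving the vinyl sulfoxide. Partner A is `[CH:1]#[C:9]Cc1cc(F)cc(F)c1`, which bears C1 and C9, and partner B is `C[S:8][OH:3]`, which bears O3, H3 and S8.

In partner A, C1 is the terminal alkyne carbon and C9 carries the methylene group that leads to the difluorophenyl ring. In partner B, S8 carries a methyl group and O3, and O3 carries H3. Two bonds must form, C1-H3 and C9-S8, and one must break, O3-H3. The triple bond C1-C9 appears as a double bond in the product, and so does the single bond O3-S8. The new bonds land on neighbouring carbons, the hydrogen on C1 and the sulfur on C9. Does the hydrogen leave oxygen before it reaches carbon, and which partner supplies electrons to the event?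

The optimised structure has 1.46 Å for C1-H3 and 2.37 Å for C9-S8 and 1.15 Å for O3-H3 at the transition state. Bond orders are Wiberg bond orders in the IAO basis and charges are IAO charges, at B3LYP-D3(BJ)/def2-SVP. On that measure, C1-H3 has covered 37% of the way to its product bond order at the transition state, C9-S8 has covered 46% of the way to its product bond order and O3-H3 has covered 38% of the way to its product bond order. On average the three forming and breaking bonds stand at 41% of their change in bond order, and the transition state is central. Turning to the hydrogen in transit, O3-H3 and C1-H3 are about equally far along at the transition state, and along the path O3-H3 and C1-H3 change together. The path has a single stage. The saddle point has a single imaginary frequency of 816i cm-1. C1-H3 makes up 55% of the stretching of the three forming and breaking bonds in the imaginary mode, and O3-H3 makes up 44% of the stretching of the three forming and breaking bonds in the imaginary mode.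

Which partner supplies the electrons? Partner B has given up 0.17 e of charge at the transition state, and partner A has taken up 0.17 e of charge at the transition state. In the frontier orbitals, the gap from the HOMO of partner B to the LUMO of partner A at B3LYP-D3(BJ)/def2-SVP, 5.3 eV, is smaller than the gap from the HOMO of partner A to the LUMO of partner B at B3LYP-D3(BJ)/def2-SVP, 7.0 eV.

The remaining question is the height of that point. Barriers are counted from the complex of the two partners; unless something else is named they are given in electronic energy, in the gas phase, at ωB97M-V/def2-TZVP//B3LYP-D3(BJ)/def2-SVP. The calculation puts the step at an 18.8 kcal/mol barrier in electronic energy above the complex of the two partners at ωB97M-V/def2-TZVP//B3LYP-D3(BJ)/def2-SVP in the gas phase. What does it cost to bend each partner into shape, and what does their interaction return? The 21.6 kcal/mol of electronic energy to distort partner A, the 17.9 kcal/mol of electronic energy to distort partner B and the electronic interaction energy of -34.7 kcal/mol between them add up to the barrier of 4.8 kcal/mol in electronic energy above the separated molecules at B3LYP-D3(BJ)/def2-SVP in the gas phase. Where does the step end? The path closes with a -23.7 kcal/mol reaction energy in electronic energy between the minima at the two ends of the path at ωB97M-V/def2-TZVP//B3LYP-D3(BJ)/def2-SVP in the gas phase.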